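`C[C:1](C)=[S+:5][O-:9].C[C:4]#[C:3]c1ccc(C#N)cc1`

We start with what sits on the reacting atoms: C1 carries two methyl groups and is joined to S5, S5 bears the positive formal charge and is joined to O9, and O9 bears the negative one, while across the triple bond C4 carries a methyl group and C3 carries a phenyl ring with a cyano group at its far position. Let us write the step on the board: `C[C:1](C)=[S+:5][O-:9].C[C:4]#[C:3]c1ccc(C#N)cc1>>C[C:1]1(C)[S:5][O:9][C:4](C)=[C:3]1c1ccc(C#N)cc1`. The step drawn here, read from left to right, is a 1,3-dipolar cycloaddition of a sulfine (a thiocarbonyl oxide) to an alkyne. Partner A is `C[C:1](C)=[S+:5][O-:9]`, which bears C1, S5 and O9, and partner B is `C[C:4]#[C:3]c1ccc(C#N)cc1`, which bears C3 and C4.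

We can read off that two bonds have to form, C1-C3 and O9-C4, and the product has a five-membered ring. C3-C4 drops to a double bond, and C1-S5 drops to a single bond.

What would we look for at the board? The forecaster reasoned that O9 should be the nucleophilic end of the dipole. It assumed that the alkyne with its cyanophenyl group would be electron-poor. The forecaster expected O9 to reach for C4 at first contact. It argued that attack there would push electron density onto C3, where the aryl ring could delocalise it. The forecaster judged that C1-C3 would be the late-forming partner, joining the carbon with two methyl groups to the carbon with the flat aryl ring. It concluded that O9-C4 should be further along than C1-C3 at the transition state. For the height of the climb, the forecaster reasoned that alkynes would be stiff partners. It argued that the weak sulfur-oxygen bond of the product ring would give the saddle point scant help, and that the carbon-carbon contact would exact a cost.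

Now we turn to the calculation. The path runs in one stage, and the saddle point has a single imaginary frequency of 421i cm-1. The optimised structure there shows lengths of 2.44 Å for C1-C3 and 1.93 Å for O9-C4 at the transition state. For the carbon-carbon contact, the forecast of 2.45 Å for C1-C3 is 0.01 Å longer than the calculated value and counts as a hit. The forecast of 2.02 Å for O9-C4 is 0.09 Å longer than the calculated value and counts as a hit.

How far has each bond come? The charges are IAO charges and the bond orders are of Wiberg's kind, in the IAO basis, at B3LYP-D3(BJ)/def2-SVP. C1-C3 has covered 26% of the way to its product bond order at the transition state, and O9-C4 has covered 38% of the way to its product bond order. The two forming bonds have made 32% of their change in bond order on average, and the saddle point is early. On the old multiple bonds, the calculation has a C3-C4 bond order of 2.30 at the transition state and a C1-S5 bond order of 1.33. As to the pair of new bonds, the blind forecast that O9-C4 would be further along than C1-C3 at the transition state has the numbers leaning in its favour: they put O9-C4 ahead, though not by enough on every measure for a firm call.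

Which partner gives electrons? Partner A has given up 0.05 e of charge at the transition state, and partner B has taken up 0.05 e of charge at the transition state.

How high is the climb? The level is ωB97M-V/def2-TZVP//B3LYP-D3(BJ)/def2-SVP in the gas phase and the energies are given in electronic energy, unless something else is named; a barrier is counted from the complex of the two partners. We arrive at a barrier of 30.5 kcal/mol in electronic energy above the complex of the two partners at ωB97M-V/def2-TZVP//B3LYP-D3(BJ)/def2-SVP in the gas phase. The blind forecast of 22.0 kcal/mol for the barrier in electronic energy above the complex of the two partners at ωB97M-V/def2-TZVP//B3LYP-D3(BJ)/def2-SVP in the gas phase lies 8.5 kcal/mol under the calculated value. Where does the step end? The path closes with a reaction energy of -38.5 kcal/mol in electronic energy between the minima at the two ends of the path at ωB97M-V/def2-TZVP//B3LYP-D3(BJ)/def2-SVP in the gas phase.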